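`CO[B:3](OC)[CH2:1]/[CH:8]=[CH:5]/C.FC(F)[CH:7]=[O:6]`

Boron B3 carries two methoxy groups and the methylene carbon C1, which is bonded to the alkene carbon C8. The other alkene carbon, C5, bears a methyl group. In the partner, the aldehyde carbon C7 bears a difluoromethyl group and a double bond to O6. The step as drawn is `CO[B:3](OC)[CH2:1]/[CH:8]=[CH:5]/C.FC(F)[CH:7]=[O:6]>>CO[B:3](OC)[O:6][C@@H:7](C(F)F)[C@@H:5](C)[CH:8]=[CH2:1]`. The step drawn here, read from left to right, is an allylboration of an aldehyde. In the drawing, C5-C7 and B3-O6 form and C1-B3 breaks. C8-C1 rises to a double bond, while C5-C8 and O6-C7 each drop to a single bond. At the transition state the reacting atoms form a ring of six atoms, in the shape of a boat.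

The forecaster reasoned that the two methoxy groups would blunt the Lewis acidity of boron. The difluoromethyl group should make C7 strongly electrophilic and should pull the barrier down. The forecaster reasoned that the boat should add a penalty to the barrier. For the overall energy, the forecaster reasoned that a boron-carbon bond would be exchanged for a much stronger boron-oxygen bond. A carbonyl pi bond would be traded for a carbon-carbon sigma bond, and the forecaster concluded that the step should run downhill.

For the calculation, the level is ωB97M-V/def2-TZVP//B3LYP-D3(BJ)/def2-SVP in the gas phase and the energies are given in electronic energy, unless something else is named; a barrier is counted from the separated molecules. On that footing the step has a 10.1 kcal/mol barrier in electronic energy above the separated molecules at ωB97M-V/def2-TZVP//B3LYP-D3(BJ)/def2-SVP in the gas phase. The blind forecast of 22.0 kcal/mol for the barrier in electronic energy above the separated molecules at ωB97M-V/def2-TZVP//B3LYP-D3(BJ)/def2-SVP in the gas phase was 11.9 kcal/mol too high. The first correction brings an 11.7 kcal/mol barrier in electronic energy with zero-point energy above the separated molecules at ωB97M-V/def2-TZVP//B3LYP-D3(BJ)/def2-SVP in the gas phase. Next comes a 10.5 kcal/mol barrier in enthalpy above the separated molecules at ωB97M-V/def2-TZVP//B3LYP-D3(BJ)/def2-SVP in the gas phase. The saddle point then carries a 27.3 kcal/mol barrier in free energy (harmonic, 1 atm) above the separated molecules at ωB97M-V/def2-TZVP//B3LYP-D3(BJ)/def2-SVP in the gas phase. The treatment of low modes after Grimme gives each vibration an entropy between that of a harmonic oscillator and that of a free rotor, closer to the rotor the softer the vibration, while zero-point energy and enthalpy stay harmonic. That treatment gives a 26.9 kcal/mol barrier in free energy (low modes after Grimme, 1 atm) above the separated molecules at ωB97M-V/def2-TZVP//B3LYP-D3(BJ)/def2-SVP in the gas phase. A change of standard state leaves a 25.0 kcal/mol barrier in free energy (low modes after Grimme, 1 M) above the separated molecules at ωB97M-V/def2-TZVP//B3LYP-D3(BJ)/def2-SVP in the gas phase.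

The other zero gives a 14.2 kcal/mol barrier in electronic energy above the complex of the two partners at ωB97M-V/def2-TZVP//B3LYP-D3(BJ)/def2-SVP in the gas phase. Counted from the complex of the two partners the barrier in electronic energy at B3LYP-D3(BJ)/def2-SVP in the gas phase is 7.8 kcal/mol higher than counted from the separated molecules. Keep basis-set superposition in mind: with a double-zeta basis, partners that sit close use each other's basis functions, so the complex and the saddle point both come out a few kcal/mol too low relative to the separated molecules.

The step ends with a reaction energy of -43.9 kcal/mol in electronic energy between the minima at the two ends of the path at ωB97M-V/def2-TZVP//B3LYP-D3(BJ)/def2-SVP in the gas phase. The geometry level gives a reaction energy of -43.2 kcal/mol in electronic energy between the minima at the two ends of the path at B3LYP-D3(BJ)/def2-SVP in the gas phase. The calculation also has a reaction energy of -48.4 kcal/mol in electronic energy between the separate, relaxed molecules of the two sides at ωB97M-V/def2-TZVP//B3LYP-D3(BJ)/def2-SVP in the gas phase. The blind forecast of -28.0 kcal/mol for the reaction energy in electronic energy between the separate, relaxed molecules of the two sides at ωB97M-V/def2-TZVP//B3LYP-D3(BJ)/def2-SVP in the gas phase was 20.4 kcal/mol too high.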